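The bonds to be made in `C[CH:3]=[N+:6]=[N-:8].CCOC(=O)[CH:9]=[C:7](C)C>>CCOC(=O)[C@H:9]1[C@H:3](C)[N:6]=[N:8][C:7]1(C)C` are C3-C9 and N8-C7; C3-N6 drops to a single bond, and so does C9-C7. No atom leaves either partner. The step drawn here, read from left to right, is a 1,3-dipolar cycloaddition of a diazo compound to an alkene. In the diazo compound, C3 carries one methyl group and one hydrogen, N6 bears a formal positive charge and N8 a formal negative charge. In the alkene, C9 carries the ester group and one hydrogen, and C7 carries two methyl groups. The new bonds join the two ends of the chain of C3, N6 and N8 to the two ends of the double bond: C3 goes to C9, and N8 goes to C7. The product ring therefore has five atoms, C9, C3, N6, N8 and C7, with N6 and N8 joined by a double bond. C7 keeps both methyl groups there, C3 its methyl group and C9 the ester group, and C3 and C9 are drawn as stereocentres. At the transition state the reacting atoms form a ring of five atoms, and the carbonyl group on C9 is s-cis, with its oxygen on the same side of its bond to C9 as the double bond C9-C7. The drawing leaves open where the transition state lies on the path, how high it stands and how the two new bonds keep time with one another.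

Here the level is B3LYP-D3(BJ)/def2-SVP in the gas phase, energies are told in electronic energy and a barrier is measured from the complex of the two partners, save where something else is named. By bond order is meant the Wiberg bond order in the IAO basis. Where does the transition state lie? 40% of the stretch of the path in which the bonds change lies before the transition state. The atoms to look at now are C3 and C9, and N8 and C7. 40% of the way along the stretch of the path in which the bonds change, the electronic energy at B3LYP-D3(BJ)/def2-SVP in the gas phase lies 16.7 kcal/mol above the complex of the two partners; C3-C9 measures 2.27 Å (bond order 0.31), N8-C7 measures 2.17 Å (0.34). How high is this climb? The calculation gives a barrier of 16.7 kcal/mol above the complex of the two partners, in electronic energy at B3LYP-D3(BJ)/def2-SVP in the gas phase, beside a barrier of 17.8 kcal/mol above the complex of the two partners, in electronic energy at ωB97M-V/def2-TZVP//B3LYP-D3(BJ)/def2-SVP in the gas phase. How far have the bond changes come at the transition state? Judged by how far the bond changes have come at the transition state, 33% on average (under 40% early, over 60% late), the transition state is early; the per cent of the stretch says where it lies on the way, which is another measure. Do C3-C9 and N8-C7 change together or one after the other? Along the path N8-C7 and C3-C9 change together. The path runs in one stage. The atoms to look at next are again C3 and C9, and N8 and C7. 96% of the way along the stretch of the path in which the bonds change, the electronic energy at B3LYP-D3(BJ)/def2-SVP in the gas phase lies 16.6 kcal/mol below the complex of the two partners; C3-C9 measures 1.63 Å (bond order 0.91), N8-C7 measures 1.62 Å (0.88). From the point at 96% of that stretch the energy has 10.2 kcal/mol yet to fall to the minimum at the product end of the path. The step as a whole has a -26.8 kcal/mol reaction energy between the minima at the two ends of the path, in electronic energy at B3LYP-D3(BJ)/def2-SVP in the gas phase. With the geometries unchanged, a better level, ωB97M-V/def2-TZVP, gives this step a reaction energy of -36.5 kcal/mol.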